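`[C@@H]12COC[C@H]([CH2:2][N:5]([CH2:4]2)[C:1](=[O:6])[O:7][CH3:3])[C@@]1(O)C#Cc1cccc(C)c1`

Start with the rings: a pair of saturated rings, one holding a ring oxygen and the other the nitrogen N5, share both bridgehead carbons and the carbinol carbon that spans them. That carbinol carbon also bears a hydroxyl group and an alkyne leading to a methyl-substituted benzene ring. You asked what it costs to turn the methyl carbamate on N5. Here is the molecule: `[C@@H]12COC[C@H]([CH2:2][N:5]([CH2:4]2)[C:1](=[O:6])[O:7][CH3:3])[C@@]1(O)C#Cc1cccc(C)c1`

The motion is a rotation about the carbon-nitrogen bond in a carbamate. The bond that turns is C1-N5, joining the carbonyl carbon C1, which bears O6 and the methoxy oxygen O7, to the ring nitrogen, whose other neighbours are the methylene carbons C2 and C4. OrbMol v2 (a neural network potential) yielded the energies and structures.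

The forecaster read this bond as partly double, held by the nitrogen lone pair feeding the carbonyl. The cage looked mirror-symmetric through N5, the ring oxygen and the carbinol carbon, and the forecaster took the two rotamers to be almost equal in energy. At the top, the forecaster reasoned, conjugation would be gone, N5 would pyramidalize and the axis would relax toward a single bond, while donation from O7 held the barrier below that of an amide. C2 and C4, tied back by the cage, seemed to leave little crowding at rest and little ground-state strain to release. The hydroxyl and the aryl alkyne sat on the distant bridge and were judged negligible. Pyramidalization in the rigid chair looked easy, and the forecaster favoured the outward route, away from the ring oxygen. On those grounds the forecaster committed to a barrier just under that of a plain dialkyl carbamate.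

Now to the calculation. The potential imitates ωB97M-V with def2-TZVPD. The side of O6 is held by C4 at the outset and by C2 at the finish. At the top the torsion angle O6-C1-N5-C2 comes to 62°; it is about -175° at the outset and about 0° at the finish. The torsion angle O6-C1-N5-C4 runs from about -5° at the outset to -63° at the top and to about 175° at the finish. At the top C4 and C2 straddle the carbonyl plane and lean toward O6.

Next come the nitrogen and its bonds. The total of the bond angles around N5 goes from 360° at the outset to about 335° at the top and to 360° at the finish. C1-N5 stands at 1.42 Å at the top, against 1.36 Å at the outset and 1.36 Å at the finish. For the axis at the saddle point the guess came to 1.44 Å, 0.02 Å too long. C1-O7 is 1.34 Å at the top, against 1.35 Å at the outset and 1.35 Å at the finish. The tilt about O7-C1, counted from flat, stays at about 0° throughout.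

Barriers start from the starting minimum, in gas-phase electronic energy. The turn carries a 14.6 kcal/mol barrier. A single initial conformer lies behind the barrier. The end lies at 0.1 kcal/mol against the start, which counts as level. Just one of the two paths over the top was followed. The guess of 14.8 kcal/mol for the barrier was 0.2 kcal/mol too high.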